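In the reaction `CCC[CH2:4][C:6][O:3]C>>CCC/[CH:4]=[CH:6]\[O:3]C`, a methoxy group sits on C6 through O3, and a propyl chain sits on the neighbouring C4. The step drawn here, read from left to right, is a 1,2-shift of hydrogen in a singlet carbene. One molecule stands on each side, and the two molecules are isomers. The reactant `CCC[CH2:4][C:6][O:3]C` is the carbene: C6 is the carbene carbon and bears no hydrogen, while C4 is a methylene carbon that bears H4 and a second hydrogen. The product `CCC/[CH:4]=[CH:6]\[O:3]C` is an enol ether, drawn with the propyl chain and the methoxy group cis across its double bond. On the product side the H4-C6 bond is new, and the H4-C4 bond is gone. H4 thus passes between two adjacent carbons, and each of these carbons bears one hydrogen in the product. C4-C6, a single bond in the drawing of the carbene, rises to a double bond.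

Throughout this class one molecule becomes another; the geometries, the harmonic frequencies and the energies all come from one level, B3LYP-D3(BJ)/def2-SVP in the gas phase; the two reaction energies told here are taken between the reactant and the product, each at its lowest located minimum, as the product side's energy less the reactant side's; free energies are for ideal gases at 298.15 K, each species at 1 atm. The correction of this step is +0.4 kcal/mol: its reaction energy is -42.6 kcal/mol in electronic energy and -42.2 kcal/mol in free energy. The correction splits into +0.9 kcal/mol from zero-point energy and thermal enthalpy and -0.5 kcal/mol from the entropy term. Across all classes, over 14,077 computed steps in which one molecule becomes another (none larger than 26 non-hydrogen atoms), around a median of 0.0 kcal/mol, four in five of the corrections lie from -1.7 kcal/mol to +2.8 kcal/mol; for any such step of a class not counted here the electronic reaction energy stands as the estimate; margin 2.8 kcal/mol. The 117 steps counted for this class have their median correction at +1.7 kcal/mol, and four in five of the corrections lie between +0.3 kcal/mol and +2.8 kcal/mol; this step lies inside that range. To estimate the reaction energy in free energy of a further step of this class, add 1.7 kcal/mol to its electronic reaction energy and allow 1.4 kcal/mol (how far that range reaches from its median); what the margin covers is the correction's spread, not the error of a reaction energy. On this step the coarser rule adds nothing: -42.6 kcal/mol against -42.2 kcal/mol computed, 0.4 kcal/mol apart, inside the coarser rule's margin of 2.8 kcal/mol. With the class's median instead, -42.6 kcal/mol plus 1.7 kcal/mol makes -40.9 kcal/mol, 1.3 kcal/mol away from the computed -42.2 kcal/mol, inside the class's margin of 1.4 kcal/mol; the nearer estimate is the coarser one.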